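We start where the first thought starts, at the structures on the board: `Br[C:3]([CH:5]=[C:10]=[O:2])=[O:1].[CH:6]#[CH:7]>>Br[c:3]1[cH:5][c:10](=[O:2])[cH:7][cH:6][o:1]1`. The forecaster thought that the central ketene carbon C10 would be the natural first point of attack for the alkyne. The step drawn here, read from left to right, is a [4+2] cycloaddition of an alpha-oxoketene with an alkyne to a 4H-pyran-4-one. Partner A is `[O:2]=[C:10]=[CH:5][C:3](=[O:1])Br`, which bears O1, O2, C3, C5 and C10, and partner B is `[CH:6]#[CH:7]`, which bears C6 and C7.

Let us read the drawing before we go on. In partner A, C3 bears the bromine and O1, C5 joins C3 to C10, and C10 bears O2. The chain from O1 to C10 brings four atoms, and partner B brings two. Two bonds form, O1-C6 and C10-C7. The drawn product is a six-membered ring with the bromine on it and a carbonyl outside it.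

The forecaster reasoned that C10-C7 would be the advanced bond at the transition state. It argued that O1 would be a poor nucleophile toward an alkyne carbon, so O1-C6 should stand much longer than C10-C7. The forecaster judged partner B unactivated and stiff, and it thought the pairing poorly matched. It also expected a free-energy cost for bringing two molecules together in one ordered arrangement. The forecaster concluded that both costs would enter the barrier from the complex. The forecaster argued that the ring and the carbonyl at C10 would develop only past the transition state while C10-C7 would already be made in good part, so it concluded that the transition state would be central.

Now the calculation, and we begin with the two new bonds. The optimised transition state has C10-C7 at 2.02 Å at the transition state. The forecast of 2.05 Å for C10-C7 was 0.03 Å too long, which counts as a hit. The same saddle point holds O1-C6 at 2.21 Å. The forecast of 2.65 Å for O1-C6 was 0.44 Å too long. For scale, we look at the finished ring, which has C10-C7 at 1.47 Å at the product end of the path and O1-C6 at 1.36 Å.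

How far have the bonds come? Charges are IAO charges and bond orders are Wiberg bond orders in the IAO basis, at B3LYP-D3(BJ)/def2-SVP. The bond order of O1-C6 at the transition state, 0.17, is smaller than that of C10-C7, 0.38. C10-C7 has covered 36% of the way to its product bond order at the transition state, and O1-C6 has covered 15% of the way to its product bond order. On average the two forming bonds stand at 26% of their change in bond order, and the calculation puts a synchronicity of 0.60 at the transition state beside it. The blind forecast that the transition state would be central does not hold: the transition state is early. The path runs in one stage.

What do the bonds inside the partners look like at that point? Partner A has a bond order of 1.27 for C3-C5 at the transition state, a bond order of 1.39 for C5-C10 and a bond order of 1.69 for O1-C3. Partner B has a bond order of 2.52 for C6-C7.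

Does charge move between the two? Partner B has given up 0.18 e of charge at the transition state, and partner A has taken up 0.18 e of charge at the transition state. We look at C6 by itself and see a charge of -0.20 e on C6 at the reactant end of the path beside a charge of -0.02 e on C6 at the transition state.

Now the energies. Unless something else is named, an energy here is a free energy (low modes after Grimme, 1 M) at ωB97M-V/def2-TZVP on geometries from B3LYP-D3(BJ)/def2-SVP in the gas phase, and a barrier is counted from the complex of the two partners. We begin with the frontier orbitals, where the gap from the HOMO of partner B to the LUMO of partner A at B3LYP-D3(BJ)/def2-SVP, 5.4 eV, is smaller than the gap from the HOMO of partner A to the LUMO of partner B at B3LYP-D3(BJ)/def2-SVP, 8.8 eV. Then comes the price of reshaping the two molecules: the electronic distortion energy of partner A at B3LYP-D3(BJ)/def2-SVP in the gas phase, 19.5 kcal/mol, is larger than that of partner B, 9.5 kcal/mol. Next we write up the balance for that structure: the 19.5 kcal/mol of electronic energy to distort partner A, the 9.5 kcal/mol of electronic energy to distort partner B and the electronic interaction energy of -12.4 kcal/mol between them add up to the barrier of 16.6 kcal/mol in electronic energy above the separated molecules at B3LYP-D3(BJ)/def2-SVP in the gas phase. Across the whole step the calculation gives a reaction energy of -36.5 kcal/mol in free energy (low modes after Grimme, 1 M) between the minima at the two ends of the path at ωB97M-V/def2-TZVP//B3LYP-D3(BJ)/def2-SVP in the gas phase. That brings us to a barrier in free energy (low modes after Grimme, 1 M) above the complex of the two partners at ωB97M-V/def2-TZVP//B3LYP-D3(BJ)/def2-SVP in the gas phase that comes to 28.9 kcal/mol. The blind forecast of 27.0 kcal/mol for the barrier in free energy (low modes after Grimme, 1 M) above the complex of the two partners at ωB97M-V/def2-TZVP//B3LYP-D3(BJ)/def2-SVP in the gas phase was 1.9 kcal/mol too low, which counts as a hit.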